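Here is the molecule for this note: `[CH2:4]1[C@H:8]([CH2:5][CH2:3][C@H:6]([CH2:1]1)[O:2]C[C@@H]1N(C(C)=O)CCC[C@@H]1NC(O)=O)[CH:7](C)C`. Start at the acetyl group on the nitrogen of the piperidine ring, then walk round that ring to the carbon that carries the carbamic acid through its nitrogen. The next ring carbon, bonded to the ring nitrogen, holds a methylene arm, and that arm ends at the ether oxygen O2. O2 is bonded to C6 of a cyclohexane ring that runs C6-C1-C4-C8-C5-C3, and C8, across the ring from C6, carries an isopropyl group through C7. That cyclohexane ring is the moving part. No bond forms or breaks: this is a cyclohexane ring leaving its chair. The chair is the one in which O2 on C6 is axial and C7 on C8 is equatorial. Whether this chair is the lower of the two was not computed.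

The forecaster treated the moving ring as a plain six-membered carbocycle and took the usual cost of leaving a chair as the starting point. That cost, the forecaster reasoned, came from eclipsing several ring bonds at a half-chair-like crest and then settling into a flexible twist-boat that kept some torsional strain. O2 began axial, but oxygen was small, and the forecaster thought the twist-boat could give it a roomier outward place and pull the end state a little below the parent value. The isopropyl group began equatorial and was judged able to stay outward, with a small cost near C8 as its branched methyls lost some comfort, partly offsetting the gain at O2. The acylated piperidine beyond O2 was left out of the ring motion, though the forecaster allowed that some contacts from its carbamic acid hydrogen, its acetyl group and the ether arm might be lost, which nudged the end state up. Overall the forecaster settled on a barrier near or slightly below the parent value and a twist-boat clearly above the start.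

Now for the calculation on that same ring. The neural network potential OrbMol v2 provided energies and geometries. The two minima are a chair and a twist-boat. In the chair the total pucker of the ring is 0.58 Å, at the top of the barrier 0.58 Å, in the twist-boat 0.77 Å. The zero is the first minimum, in gas-phase electronic energy, save where noted. The ring has to cross a 10.8 kcal/mol barrier in electronic energy. The path was followed from a single starting conformer. For the barrier in electronic energy the guess came to 10.0 kcal/mol, 0.8 kcal/mol too low. The same crossing carries a barrier of 11.6 kcal/mol in free energy at 298 K, Grimme's treatment of low modes. The potential was fitted to ωB97M-V with def2-TZVPD. Counted from the start, the final form is 6.2 kcal/mol higher in electronic energy. The guess for the end minus the start in electronic energy, 5.0 kcal/mol, proved 1.2 kcal/mol too low. The free energy of the step at 298 K comes to 6.7 kcal/mol. The ring in the twist-boat faces a barrier of 4.6 kcal/mol in electronic energy for the way back. Other ways out of this chair, and the other chair, were not computed.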